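`N[C:6](O)([CH:3]=[CH2:7])[NH2:8]`

Note to self, start at C6 in `N[C:6](O)([CH:3]=[CH2:7])[NH2:8]>>N[C@:6]1(O)[CH2:7][C@H:3]1[NH2:8]`: this one saturated carbon carries a hydroxyl group, an unlabelled amino group, the labelled amino nitrogen N8 and a vinyl group, whose inner carbon is C3 and whose terminal methylene carbon is C7.

Sorted by what happens to the bonds, this step stands with steps that start from one molecule, from two public data sets, recomputed alike, in which likewise a carbon-carbon bond forms, a carbon-nitrogen bond forms, a carbon-nitrogen bond breaks and a carbon-carbon double bond becomes a single bond. In the steps of one class the same bonds change and the same ones share an atom; the members have at most 10 non-hydrogen atoms.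

The reactant is an open-chain molecule, neutral as drawn. C3 carries one hydrogen and is doubly bonded to C7, and N8 carries two hydrogens. The atoms to watch are C6, C3, C7 and N8. C6-N8 breaks and N8-C3 forms: the labelled amino group now sits on the neighbouring carbon. C6-C7 forms, which ties C6 to the terminal carbon of the old vinyl group, and C3-C7 drops to a single bond. At the saddle point the reacting atoms form a ring of four atoms. New in the product is a three-membered carbon ring made of C3, C6 and C7. In it C3 bears N8 and one hydrogen, C6 bears the hydroxyl group and the unlabelled amino group, and C7 is a ring methylene. The product drawing also gives C3 and C6 each a defined configuration.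

Geometries from B3LYP-D3(BJ)/def2-SVP; on them electronic energies in the gas phase, barriers from the minimum at the reactant end of the path. 79.0 kcal/mol at B3LYP-D3(BJ)/def2-SVP, 83.3 kcal/mol at ωB97M-V/def2-TZVP: this step's barrier moves by +4.3 kcal/mol between the two. Eight of ten of the 182 steps of its class computed alike show a move between -3.8 kcal/mol and +2.4 kcal/mol, with a median of -1.7 kcal/mol: this step lies over the upper end of that span. Here the allowance outweighs the class's median move, -1.7 kcal/mol; for a next step computed alike expect the barrier at ωB97M-V/def2-TZVP within 4.1 kcal/mol of its barrier at B3LYP-D3(BJ)/def2-SVP plus the class's median: the sum lay that near in eight of ten or more of the steps counted. This step's own barriers, 79.0 kcal/mol at B3LYP-D3(BJ)/def2-SVP and 83.3 kcal/mol at ωB97M-V/def2-TZVP, differ by 4.3 kcal/mol; the class's median added gives a sum of 77.3 kcal/mol, 6.0 kcal/mol away: outside the allowance; here the barrier at B3LYP-D3(BJ)/def2-SVP taken as it is lies nearer than the sum. The 182 steps counted include this step.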